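Which bonds have to be made and broken in `Clc1ccccc1[C:3]1=[CH:9][CH2:5][S:8][CH:1]=[CH:7]1>>Clc1ccccc1/[C:3]([CH:9]=[CH2:5])=[CH:7]/[CH:1]=[S:8]`? S8-C5 has to be broken, and the bonds to be made are double bonds between neighbours already joined. The step drawn here, read from left to right, is a six-electron ring opening of a 2H-thiopyran, in which the bond from sulfur to the saturated ring carbon breaks, to an open-chain thiocarbonyl compound with a cis middle double bond. What does the reactant look like? It is a six-membered ring of C3, C9, C5, S8, C1 and C7, with sulfur as its one heteroatom. Its two double bonds are C9-C3 and C7-C1, linked by the single bond C3-C7. C5 is the methylene carbon between C9 and S8, with two hydrogens, and C9, C7 and C1 carry one hydrogen each. C3 carries the substituent, a phenyl ring with chlorine ortho to the point of attachment. And the product? S8-C1 rises to a double bond, which makes sulfur a terminal thiocarbonyl atom on C1. C5-C9 rises to a double bond, which gives a vinyl group with C5 as its methylene end. C3-C7 rises to a double bond, while C9-C3 and C7-C1 each drop to a single bond. C3 now bears the aryl ring, the vinyl group and the double bond to C7. Gas phase, electronic energies, barriers from the reactant at its lowest located minimum; the geometries come from B3LYP-D3(BJ)/def2-SVP. At B3LYP/def2-SVP this step's barrier is 24.1 kcal/mol, at B3LYP-D3(BJ)/def2-SVP 23.9 kcal/mol: a move by -0.2 kcal/mol. The class's own record, 290 steps computed alike: a median move of +0.1 kcal/mol, eight of ten from -0.1 kcal/mol to +0.5 kcal/mol: this step lies under the lower end of that span. Little comes from the class's median move, +0.1 kcal/mol, so look to the allowance; the barrier at B3LYP-D3(BJ)/def2-SVP of a next step computed alike is estimated by its barrier at B3LYP/def2-SVP with the class's median added, give or take 0.4 kcal/mol: it held in eight of ten or more of these steps. By themselves this step's two barriers differ by 0.2 kcal/mol; adding the median gives 24.2 kcal/mol and leaves 0.3 kcal/mol: within the allowance; on this step the median added makes the miss larger, not smaller; the allowance is the greater distance from the median to an end of the span, so a step past the end nearer the median may still lie within it. This step is one of the 290 steps counted. This step's barrier is better taken from ωB97M-V/def2-TZVP, which on the same geometries gives 32.2 kcal/mol.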